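Bonds to make and break in `[Cl:8][C:1][Cl:4].CC[C:6]#[C:3]COC(C)=O>>CC[C:6]1=[C:3](COC(C)=O)[C@:1]1([Cl:8])[Cl:4]`: C1-C6 and C1-C3 are new on the product side, and no atom pair bonded on the left comes apart on the right. As drawn, from left to right, this step is an addition of a singlet carbene to an alkyne (a cyclopropene forms).

Left side, first molecule: `[Cl:8][C:1][Cl:4]`, the carbene. Its carbon, C1, has two chlorines on it, Cl8 and Cl4, and carries no hydrogen and no drawn formal charge. Second molecule: `CC[C:6]#[C:3]COC(C)=O`, an alkyne whose triply bonded carbons are C6 and C3. C6 bears an ethyl group. C3 bears a methylene whose oxygen belongs to an acetate ester. Neither alkyne carbon has a hydrogen on it.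

Right side: one molecule, `CC[C:6]1=[C:3](COC(C)=O)[C:1]1([Cl:8])[Cl:4]`, and every atom of the left side is in it, with no by-product drawn. Both new bonds end at C1, and their other ends are the two alkyne carbons, which closes a three-membered ring. C6-C3, triple in the alkyne, is drawn double in the ring. C1 has four bonds on this side.

The class is one in which two molecules become one; energies, geometries and harmonic frequencies alike come from B3LYP-D3(BJ)/def2-SVP, gas phase; a reaction energy here is the product side's energy less the reactant side's, taken between the separate, relaxed molecules of the two sides. The correction of this step is +3.7 kcal/mol: its reaction energy is -76.4 kcal/mol in electronic energy and -72.7 kcal/mol with zero-point energy. The correction is a change in zero-point energy, the energy that every vibration keeps even at absolute zero: where two molecules join, part of their translation and rotation turns into new vibrations, which add to the product side's zero-point energy. Whatever the class, over 22,029 computed steps in which two molecules become one, the largest with 28 non-hydrogen atoms, around a median of +4.5 kcal/mol, four in five of the corrections lie from +3.4 kcal/mol to +5.6 kcal/mol; for a similar step of a class not counted here: add 4.5 kcal/mol to its electronic reaction energy; margin 1.1 kcal/mol. That margin comes from the classes counted, most of them cycloadditions, and holds less often outside them. +3.7 kcal/mol is the median correction of 239 counted steps of this one class; four in five of them lie from +3.4 kcal/mol to +3.9 kcal/mol; this step's own correction lies inside that range. To estimate the reaction energy with zero-point energy of a further step of this class, add 3.7 kcal/mol to its electronic reaction energy and allow 0.3 kcal/mol, as far as that range reaches from the median; such a margin covers the correction alone and says nothing of how accurate either reaction energy is. On this step the coarser rule gives -71.9 kcal/mol against -72.7 kcal/mol computed: 0.8 kcal/mol apart, inside the coarser rule's margin of 1.1 kcal/mol. The class's rule on this step: -76.4 kcal/mol plus 3.7 kcal/mol gives -72.7 kcal/mol, which is the computed value to the tenth; of the two the class's rule lands nearer. For steps of this kind the more reliable ωB97M-V/def2-TZVP puts the electronic reaction energy about 6 kcal/mol higher than B3LYP-D3(BJ)/def2-SVP does, which would make it about -70 kcal/mol for this step.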